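In `C[Si](C)(C)C[N:5]=[N+:8]=[N-:4].N#C[C:6]#[C:1]C#N>>C[Si](C)(C)C[n:5]1[n:8][n:4][c:1](C#N)[c:6]1C#N` no bond is drawn as breaking, and two new bonds have to be made: N5-C6 and N4-C1 both form. N5 is the azide nitrogen that carries the trimethylsilylmethyl group, and N4 is the terminal nitrogen of the azide; C6 and C1 are the two alkyne carbons, each bearing a cyano group. N8 carries the formal positive charge of the azide, and N4 the formal negative charge. Among the bonds already present, the computed order of N8-N4 and of C6-C1 goes down from one end of the path to the other. The product carries a five-membered ring. Its members are N5, N8, N4, C1 and C6, with the cyano groups still on C1 and C6 and the trimethylsilylmethyl group still on N5. As drawn, from left to right, this step is a 1,3-dipolar cycloaddition of an azide to an alkyne.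

What is open here is a number, or rather several. How high is the saddle point between these two partners? From which starting point is that height counted? How far does it move when the structures stay and the method for the energy changes, and how far in a continuum solvent?

The first figure needs a convention. The level is ωB97M-V/def2-TZVP//B3LYP-D3(BJ)/def2-SVP in the gas phase, the energies are given in electronic energy and a barrier is counted from the separated molecules, unless something else is named. The calculation finds a barrier that comes to 12.4 kcal/mol above the separated molecules, in electronic energy at ωB97M-V/def2-TZVP//B3LYP-D3(BJ)/def2-SVP in the gas phase. The complex of the two partners offers a second starting point, the minimum at the reactant end of the path. Counted from there, the same saddle point carries a barrier that comes to 16.5 kcal/mol above the complex of the two partners, in electronic energy at ωB97M-V/def2-TZVP//B3LYP-D3(BJ)/def2-SVP in the gas phase. The gap between the two starting points is also on hand at the level of the geometries. Counted from the complex of the two partners the barrier in electronic energy at B3LYP-D3(BJ)/def2-SVP in the gas phase is 6.7 kcal/mol higher than counted from the separated molecules. The depth of the complex is no sharp number here: in a double-zeta basis close partners borrow each other's basis functions, and that lowers both the complex and the transition state by a few kcal/mol against the separated molecules.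

The next question is what other levels make of one and the same saddle point. In the calculation, keeping the structures of the saddle point and of the minima on both sides as B3LYP-D3(BJ)/def2-SVP gave them, the barrier in electronic energy above the separated molecules in the gas phase is 8.1 kcal/mol at B3LYP-D3(BJ)/def2-SVP, 11.2 kcal/mol at M06-2X/6-31G(d), 10.1 kcal/mol at PBE0-D3(BJ)/def2-TZVP and 12.4 kcal/mol at ωB97M-V/def2-TZVP. Taken one at a time, from B3LYP-D3(BJ)/def2-SVP to M06-2X/6-31G(d)//B3LYP-D3(BJ)/def2-SVP the barrier, counted from the separated molecules, rises by 3.1 kcal/mol; both barriers are in electronic energy in the gas phase. In the same way, from B3LYP-D3(BJ)/def2-SVP to PBE0-D3(BJ)/def2-TZVP//B3LYP-D3(BJ)/def2-SVP the barrier, counted from the separated molecules, rises by 2.0 kcal/mol; both barriers are in electronic energy in the gas phase.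

A continuum around the molecules is the last thing varied here. With the first such model, going from the gas phase to a conductor-like polarizable continuum model of acetonitrile at B3LYP-D3(BJ)/def2-SVP, in electronic energy, moves the barrier, counted from the separated molecules, by 0.2 kcal/mol: the two values count as about the same. With the second, going from the gas phase to the SMD (solvation model based on density) continuum model of acetonitrile at B3LYP-D3(BJ)/def2-SVP, in electronic energy, moves the barrier, counted from the separated molecules, by 0.7 kcal/mol: the two values count as about the same. With the third, going from the gas phase to a conductor-like polarizable continuum model of toluene at B3LYP-D3(BJ)/def2-SVP, in electronic energy, moves the barrier, counted from the separated molecules, by 0.1 kcal/mol: the two values count as about the same. Finally, going from the gas phase to the SMD (solvation model based on density) continuum model of toluene at B3LYP-D3(BJ)/def2-SVP, in electronic energy, moves the barrier, counted from the separated molecules, by 0.3 kcal/mol: the two values count as about the same.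

Where the step leads is the last question. The step shows a -67.8 kcal/mol reaction energy between the minima at the two ends of the path, in electronic energy at B3LYP-D3(BJ)/def2-SVP in the gas phase. The step has a -75.7 kcal/mol reaction energy between the minima at the two ends of the path, in electronic energy at ωB97M-V/def2-TZVP//B3LYP-D3(BJ)/def2-SVP in the gas phase.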